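`OC[CH2:1]/[CH:9]=[CH:2]\[CH:11]=[CH:4]/[CH:5]=[CH2:8]>>OC/[CH:1]=[CH:9]/[CH:2]=[CH:11]\[CH:4]=[CH:5]/[CH3:8]`

`NC(=O)[CH2:1]/[CH:9]=[CH:2]\[CH:11]=[CH:4]/[CH:5]=[CH2:8]>>NC(=O)/[CH:1]=[CH:9]/[CH:2]=[CH:11]\[CH:4]=[CH:5]/[CH3:8]`

Read from left to right, both reactions drawn here are of one class: each is a [1,7]-sigmatropic hydrogen shift.

What stays the same in both reactions is the working part: an open chain of seven carbons, running C1, C9, C2, C11, C4, C5, C8, with three double bonds, C9-C2, C11-C4 and C5-C8, linked by single bonds. C1 is the saturated carbon at one end of that triene and carries H1, the hydrogen that travels. C8 is the terminal methylene carbon at the other end. In both the hydroxymethyl member and the carbamoyl member, H1-C1 breaks and H1-C8 forms. The double bonds shift along the chain in the same step: C1-C9, C2-C11 and C4-C5 rise to double bonds, while C9-C2, C11-C4 and C5-C8 drop to single bonds.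

The one thing changed is the group on C1, an atom that loses a bond to hydrogen. In the hydroxymethyl member that group makes the starting molecule a primary alcohol, with the oxygen on the carbon next to C1. In the carbamoyl member it makes the molecule a primary amide, with the carbonyl carbon bound straight to C1. Each product is again a triene, now with a methyl group at C8 and with the group still on C1, which is doubly bonded to C9.

Gaps of 1.0 kcal/mol or less are left uncalled; the geometries come from B3LYP-D3(BJ)/def2-SVP for both levels; electronic energy and the gas phase apply to every barrier here; a barrier means, for both members, the height above the reactant at its lowest located minimum.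

At M06-2X/def2-TZVP one finds a barrier of 28.6 kcal/mol for the hydroxymethyl member and of 24.5 kcal/mol for the carbamoyl member; the gap is 4.1 kcal/mol, and the lower barrier is the carbamoyl member's.

At ωB97M-V/def2-TZVP the calculation gives 29.6 kcal/mol for the hydroxymethyl member and 25.7 kcal/mol for the carbamoyl member, a gap of 3.9 kcal/mol with the carbamoyl member as the lower.

From M06-2X/def2-TZVP to ωB97M-V/def2-TZVP the hydroxymethyl member's barrier moves by +1.0 kcal/mol and the carbamoyl member's by +1.2 kcal/mol; the gap between the two, counted as the carbamoyl member's barrier less the hydroxymethyl member's, changes from -4.1 kcal/mol to -3.9 kcal/mol, by 0.2 kcal/mol.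

Over 164 counted pairs, made of 66 reactions of this class, a single barrier moves by a median of 1.4 kcal/mol, the gap of a pair by a median of 0.2 kcal/mol, signs left aside; eight of ten gaps stay within 0.4 kcal/mol; among the 97 pairs with a called gap at M06-2X/def2-TZVP the order is the same at ωB97M-V/def2-TZVP for 87, the other way round for none and too close to call for 10; this pair is among those counted.

With a further pair of the class in view, the gap at M06-2X/def2-TZVP carries over to ωB97M-V/def2-TZVP as it is, within 0.4 kcal/mol in eight cases of ten; against a gap's 0.2 kcal/mol, a barrier's own median move is 1.4 kcal/mol: twice as much or more; what is counted is what the change of level does to a pair's gap, not the error of either level.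

This pair's own move of the gap, 0.2 kcal/mol, lies within the 0.4 kcal/mol that covers eight cases of ten; the carbamoyl member has the lower barrier at M06-2X/def2-TZVP and at ωB97M-V/def2-TZVP alike: the order holds.

How often such an estimate holds was counted on some computed cases of the class; for further cases it may hold less often.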